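`C/[C:8](=[CH:3]/[C:6](c1ccccc1F)=[O:7])[O:2][CH:5]=O`

Start with what you can read off the drawing. C8 carries a methyl group and O2, and O2 carries the formyl group, whose carbon is C5. C3, with its one hydrogen, links C8 to C6. C6 carries O7 and a phenyl ring with fluorine next to the point of attachment. Here is the step as drawn: `C/[C:8](=[CH:3]/[C:6](c1ccccc1F)=[O:7])[O:2][CH:5]=O>>C[C:8](/[CH:3]=[C:6](/c1ccccc1F)[O:7][CH:5]=O)=[O:2]`.

As drawn, from left to right, this step is a 1,5-shift of an acyl group between the two oxygens of an enol ester of a 1,3-dicarbonyl compound.

Which bonds change? O7-C5 forms and O2-C5 breaks. C6-C3 rises to a double bond, and so does C8-O2. O7-C6 drops to a single bond, and so does C3-C8.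

What would you expect from these structures alone? The forecaster reasoned that no acid or base was on hand to assist. The forecaster pictured O7 attacking C5 while O2-C5 stretched. It expected the pi bonds across C8, C3 and C6 to reorganise alongside. The forecaster judged the shift geometrically favourable but electronically demanding. From that it guessed a figure for the barrier. On the energy of the two sides, the forecaster argued that the aryl ring would conjugate more strongly with the ketone carbonyl of the reactant than with the alkene carbon of the product. It thought the methyl ketone of the product would gain enone conjugation but lack the aryl assistance. It concluded that the product would be less stable than the reactant.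

Now, which energy do we mean? The level is ωB97M-V/def2-TZVP//B3LYP-D3(BJ)/def2-SVP in the gas phase and the energies are given in electronic energy, unless something else is named; a barrier is counted from the reactant at its lowest located minimum.

So how high is the barrier? The calculation gives a barrier of 11.8 kcal/mol in electronic energy above the reactant at its lowest located minimum at ωB97M-V/def2-TZVP//B3LYP-D3(BJ)/def2-SVP in the gas phase. The blind forecast of 29.0 kcal/mol for the barrier in electronic energy above the reactant at its lowest located minimum at ωB97M-V/def2-TZVP//B3LYP-D3(BJ)/def2-SVP in the gas phase lies 17.2 kcal/mol over the calculated value.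

Is that the only number for this saddle point? You can quote it in other kinds of energy, so let us walk through them. The zero-point correction brings you to a barrier of 11.6 kcal/mol in electronic energy with zero-point energy above the reactant at its lowest located minimum at ωB97M-V/def2-TZVP//B3LYP-D3(BJ)/def2-SVP in the gas phase. Enthalpy comes next, with a barrier of 11.0 kcal/mol in enthalpy above the reactant at its lowest located minimum at ωB97M-V/def2-TZVP//B3LYP-D3(BJ)/def2-SVP in the gas phase. Then you reach a barrier of 12.5 kcal/mol in free energy (harmonic, 1 atm) above the reactant at its lowest located minimum at ωB97M-V/def2-TZVP//B3LYP-D3(BJ)/def2-SVP in the gas phase. Treating the low modes differently gives you a barrier of 12.2 kcal/mol in free energy (low modes after Grimme, 1 atm) above the reactant at its lowest located minimum at ωB97M-V/def2-TZVP//B3LYP-D3(BJ)/def2-SVP in the gas phase.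

What is a standard state? It is the reference that a free energy is quoted for: a fixed pressure for a gas, a fixed concentration for a dissolved species. On the concentration footing you have a barrier of 12.5 kcal/mol in free energy (harmonic, 1 M) above the reactant at its lowest located minimum at ωB97M-V/def2-TZVP//B3LYP-D3(BJ)/def2-SVP in the gas phase. With the low modes treated after Grimme, that footing gives a barrier of 12.2 kcal/mol in free energy (low modes after Grimme, 1 M) above the reactant at its lowest located minimum at ωB97M-V/def2-TZVP//B3LYP-D3(BJ)/def2-SVP in the gas phase.

And where does the step lead? The calculation reports a reaction energy in electronic energy between the minima at the two ends of the path at ωB97M-V/def2-TZVP//B3LYP-D3(BJ)/def2-SVP in the gas phase that comes to 0.4 kcal/mol. The geometry level offers a reaction energy in electronic energy between the minima at the two ends of the path at B3LYP-D3(BJ)/def2-SVP in the gas phase that comes to 0.1 kcal/mol. You also have a reaction energy in electronic energy between the separate, relaxed molecules of the two sides at ωB97M-V/def2-TZVP//B3LYP-D3(BJ)/def2-SVP in the gas phase that comes to 0.5 kcal/mol. The blind forecast of 2.0 kcal/mol for the reaction energy in electronic energy between the separate, relaxed molecules of the two sides at ωB97M-V/def2-TZVP//B3LYP-D3(BJ)/def2-SVP in the gas phase lies 1.5 kcal/mol over the calculated value and counts as a hit.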